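In the diene `F[C:3]([CH:1]=[CH2:8])=[CH2:6]` a fluorine atom sits on C3, one of the two inner carbons; C1 carries only hydrogen, and C8 and C6 are methylene ends. In the alkene `CO/[CH:4]=[CH:2]/C#N` a methoxy group stands on C4 and a cyano group on C2, on opposite sides of the double bond.

Which bonds must change to reach `CO[C@@H:4]1[CH2:8][CH:1]=[C:3](F)[CH2:6][C@H:2]1C#N`? C8-C4 forms and C6-C2 forms, and a six-membered carbon ring is closed. C8-C1, C3-C6 and C4-C2 each drop to a single bond, while C1-C3 rises to a double bond. The fluorine stays on C3, now an atom of the ring's double bond, and the methoxy and cyano groups end on neighbouring ring carbons.

What does the saddle point look like? Its six reacting atoms form a ring, and the arrangement is exo. The saddle point and the minima on both sides were optimised at B3LYP-D3(BJ)/def2-SVP in the gas phase; at each of the other levels the energies are single points on these structures.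

How high is the barrier, and how does its value depend on the level that is named with it? A convention comes before any energy: barriers are counted from the separated molecules; unless something else is named they are given in electronic energy, in the gas phase, at B3LYP-D3(BJ)/def2-SVP.

What happens with the same basis set and the plain form of the method? Here, in electronic energy in the gas phase, the change from B3LYP-D3(BJ)/def2-SVP to B3LYP/def2-SVP//B3LYP-D3(BJ)/def2-SVP raises the barrier, counted from the separated molecules, by 10.1 kcal/mol.

And with the other small basis set? As the single points show, in electronic energy in the gas phase, the change from B3LYP-D3(BJ)/def2-SVP to B3LYP/6-31G(d)//B3LYP-D3(BJ)/def2-SVP raises the barrier, counted from the separated molecules, by 9.4 kcal/mol (this shift includes the effect of dropping the dispersion correction). With the correction term kept, in electronic energy in the gas phase, the change from B3LYP-D3(BJ)/def2-SVP to B3LYP-D3(BJ)/6-31G(d)//B3LYP-D3(BJ)/def2-SVP moves the barrier, counted from the separated molecules, by 0.7 kcal/mol, which counts as about the same.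

What about the remaining two levels? For the one, in electronic energy in the gas phase, the change from B3LYP-D3(BJ)/def2-SVP to PBE0-D3(BJ)/def2-SVP//B3LYP-D3(BJ)/def2-SVP lowers the barrier, counted from the separated molecules, by 2.1 kcal/mol. For the other, in electronic energy in the gas phase, the change from B3LYP-D3(BJ)/def2-SVP to PBE0-D3(BJ)/def2-TZVP//B3LYP-D3(BJ)/def2-SVP moves the barrier, counted from the separated molecules, by 0.7 kcal/mol, which counts as about the same.

Which values stand behind these shifts? The starting value is a 21.0 kcal/mol barrier in electronic energy above the separated molecules at B3LYP-D3(BJ)/def2-SVP in the gas phase. Next in the order comes a 31.1 kcal/mol barrier in electronic energy above the separated molecules at B3LYP/def2-SVP//B3LYP-D3(BJ)/def2-SVP in the gas phase. The third entry is a 30.4 kcal/mol barrier in electronic energy above the separated molecules at B3LYP/6-31G(d)//B3LYP-D3(BJ)/def2-SVP in the gas phase. Then there is a 20.3 kcal/mol barrier in electronic energy above the separated molecules at B3LYP-D3(BJ)/6-31G(d)//B3LYP-D3(BJ)/def2-SVP in the gas phase. The calculation further gives an 18.9 kcal/mol barrier in electronic energy above the separated molecules at PBE0-D3(BJ)/def2-SVP//B3LYP-D3(BJ)/def2-SVP in the gas phase. The series closes with a 21.7 kcal/mol barrier in electronic energy above the separated molecules at PBE0-D3(BJ)/def2-TZVP//B3LYP-D3(BJ)/def2-SVP in the gas phase.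

What does ring formation return? The optimised structures yield a -37.3 kcal/mol reaction energy in electronic energy between the separate, relaxed molecules of the two sides at B3LYP-D3(BJ)/def2-SVP in the gas phase. The same question put to the second of the levels has as its answer a -30.0 kcal/mol reaction energy in electronic energy between the separate, relaxed molecules of the two sides at B3LYP/def2-SVP//B3LYP-D3(BJ)/def2-SVP in the gas phase.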